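The first molecule, `Cl[C:9]#[N+:5][O-:2]`, is a chain of three reacting atoms: C9 bears a chlorine, N5 carries the positive formal charge and O2 the negative one. The second, `C[C:3]1=[CH:1]CCCC1=O`, is a six-membered ring with a carbon-carbon double bond C3-C1 inside it. C3 bears a methyl group and stands next to the carbonyl carbon; C1 bears a hydrogen and continues into the chain of methylene groups.

What has to happen to reach `C[C@:3]12C(=O)CCC[C@H:1]1[O:2][N:5]=[C:9]2Cl`? The bond C9-C3 forms and the bond O2-C1 forms. C9-N5 drops to a double bond, and C3-C1 drops to a single bond. The product is drawn with a new five-membered ring joined to the six-membered one along C3-C1, with the methyl group on C3 and the hydrogen on C1 at the ring junction.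

What does the saddle point look like? In the calculation the reacting atoms form a ring of five atoms there. This saddle point and the minima on both sides were optimised at B3LYP-D3(BJ)/def2-SVP in the gas phase, and each further level is a single point on these structures.

How high is the barrier, and how does its value depend on the level that is named with it? A convention comes before any answer: unless something else is named, an energy here is an electronic energy at B3LYP-D3(BJ)/def2-SVP in the gas phase, and a barrier is counted from the separated molecules.

The shifts come next, starting with the two levels that share one name. On the computed energies, going from B3LYP-D3(BJ)/def2-SVP to M06-2X/6-31G(d)//B3LYP-D3(BJ)/def2-SVP, in electronic energy in the gas phase, raises the barrier, counted from the separated molecules, by 4.1 kcal/mol. With the other basis set, going from B3LYP-D3(BJ)/def2-SVP to M06-2X/def2-TZVP//B3LYP-D3(BJ)/def2-SVP, in electronic energy in the gas phase, raises the barrier, counted from the separated molecules, by 8.4 kcal/mol.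

What do the remaining three levels do? Going from B3LYP-D3(BJ)/def2-SVP to PBE0-D3(BJ)/def2-TZVP//B3LYP-D3(BJ)/def2-SVP, in electronic energy in the gas phase, raises the barrier, counted from the separated molecules, by 3.5 kcal/mol. Going from B3LYP-D3(BJ)/def2-SVP to ωB97M-V/def2-TZVP//B3LYP-D3(BJ)/def2-SVP, in electronic energy in the gas phase, raises the barrier, counted from the separated molecules, by 4.9 kcal/mol. For the sixth level, going from B3LYP-D3(BJ)/def2-SVP to ωB97X-D/6-311+G(d,p)//B3LYP-D3(BJ)/def2-SVP, in electronic energy in the gas phase, raises the barrier, counted from the separated molecules, by 4.7 kcal/mol.

Which barriers stand behind these shifts? The optimisation itself yields a 2.7 kcal/mol barrier in electronic energy above the separated molecules at B3LYP-D3(BJ)/def2-SVP in the gas phase. The single points then give a 6.8 kcal/mol barrier in electronic energy above the separated molecules at M06-2X/6-31G(d)//B3LYP-D3(BJ)/def2-SVP in the gas phase and an 11.0 kcal/mol barrier in electronic energy above the separated molecules at M06-2X/def2-TZVP//B3LYP-D3(BJ)/def2-SVP in the gas phase. The next value is a 6.1 kcal/mol barrier in electronic energy above the separated molecules at PBE0-D3(BJ)/def2-TZVP//B3LYP-D3(BJ)/def2-SVP in the gas phase. The two that remain are a 7.5 kcal/mol barrier in electronic energy above the separated molecules at ωB97M-V/def2-TZVP//B3LYP-D3(BJ)/def2-SVP in the gas phase and a 7.3 kcal/mol barrier in electronic energy above the separated molecules at ωB97X-D/6-311+G(d,p)//B3LYP-D3(BJ)/def2-SVP in the gas phase.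

And what separates the product from the two starting molecules? The geometry's own level finds a -48.5 kcal/mol reaction energy in electronic energy between the separate, relaxed molecules of the two sides at B3LYP-D3(BJ)/def2-SVP in the gas phase. In the same order of levels come a -59.8 kcal/mol reaction energy in electronic energy between the separate, relaxed molecules of the two sides at M06-2X/6-31G(d)//B3LYP-D3(BJ)/def2-SVP in the gas phase and a -51.5 kcal/mol reaction energy in electronic energy between the separate, relaxed molecules of the two sides at M06-2X/def2-TZVP//B3LYP-D3(BJ)/def2-SVP in the gas phase. Then there is a -51.2 kcal/mol reaction energy in electronic energy between the separate, relaxed molecules of the two sides at PBE0-D3(BJ)/def2-TZVP//B3LYP-D3(BJ)/def2-SVP in the gas phase. The list closes with a -56.2 kcal/mol reaction energy in electronic energy between the separate, relaxed molecules of the two sides at ωB97M-V/def2-TZVP//B3LYP-D3(BJ)/def2-SVP in the gas phase and a -54.1 kcal/mol reaction energy in electronic energy between the separate, relaxed molecules of the two sides at ωB97X-D/6-311+G(d,p)//B3LYP-D3(BJ)/def2-SVP in the gas phase.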